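Notes on this one, for later. What the forecaster could see: the structures, the bonds that change, the level, the medium and the question asked. What it could not see: any number from the calculation.

The step as drawn: `CC(=O)/[CH:4]=[N+:1](/C)[CH2-:9].CC(=O)O[CH:2]=[CH2:8]>>CC(=O)O[C@H:2]1[C@H:4](C(C)=O)[N:1](C)[CH2:9][CH2:8]1`. As drawn, from left to right, this step is a 1,3-dipolar cycloaddition of an azomethine ylide to an alkene. Partner A is `[CH2-:9]/[N+:1](C)=[CH:4]\C(C)=O`, which bears N1, C4 and C9, and partner B is `[CH2:8]=[CH:2]OC(C)=O`, which bears C2 and C8.

Reading the labels: N1 carries a methyl group and the formal positive charge. C4 is bonded to N1 and bears the acetyl group. C9 is the methylene end on N1, with the formal negative charge. In partner B, C2 bears the acetoxy group through its oxygen, and C8 is the bare methylene end of the double bond. Two bonds form, C4-C2 and C9-C8, and C2-C8 and C4-N1 each drop to a single bond. The product is a five-membered ring with the nitrogen in it.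

The forecaster argued that C9-C8 joins two bare methylene carbons and could draw close easily. It expected C9-C8 to be the shorter of the two forming bonds and C4-C2 to stay noticeably longer, since C4 carries the acetyl group and C2 the acetoxy group. It reasoned that the two partners are not strongly matched in polarity. It expected the acetyl group to stabilize the ylide and to raise the barrier somewhat. The forecaster pictured both forming bonds still long at the transition state, with little pyramidalization yet at C4 and C2. It concluded that the transition state lies early on the path.

Now the calculation. The path runs in one stage, and the saddle point is endo, with the carbonyl of the acetyl group on C4 s-cis to the C4-N1 double bond. Start with the bond between the methylene ends, where the optimised structure has C9-C8 at 2.22 Å at the transition state. The forecast of 2.15 Å for C9-C8 turned out 0.07 Å too short, which counts as a hit. The other forming bond comes next, with C4-C2 at 2.48 Å. The forecast of 2.40 Å for C4-C2 turned out 0.08 Å too short, which counts as a hit. The finished ring has C4-C2 at 1.56 Å at the product end of the path and C9-C8 at 1.55 Å.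

A note on terms for what comes next: by bond order is meant the Wiberg bond order in the IAO basis, by charge the IAO charge, at B3LYP-D3(BJ)/def2-SVP. The saddle point shows a C4-C2 bond order of 0.24 at the transition state and a C9-C8 bond order of 0.37. Inside the partners it has a C2-C8 bond order of 1.55 and a C9-N1 bond order of 1.34. C4-C2 has covered 23% of the way to its product bond order, and C9-C8 has covered 36% of the way to its product bond order. The two forming bonds have made 30% of their change in bond order on average. On where the transition state stands along the path, the blind forecast that the transition state would be early holds: the transition state is early.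

Charges on the two ends of the ylide, for the record: C4 has -0.25 e on C4 at the reactant end of the path, then -0.19 e on C4 at the transition state. C9 has -0.25 e on C9 at the reactant end of the path, then -0.20 e on C9 at the transition state.

On to energies. Unless the sentence names something else, read every energy as electronic energy at ωB97M-V/def2-TZVP on geometries from B3LYP-D3(BJ)/def2-SVP in the gas phase and every barrier as measured from the complex of the two partners. Reaching the saddle point takes 11.0 kcal/mol of electronic energy to distort partner A into its transition-state shape at B3LYP-D3(BJ)/def2-SVP in the gas phase. It also takes 7.4 kcal/mol of electronic energy to distort partner B into its transition-state shape at B3LYP-D3(BJ)/def2-SVP in the gas phase. Against these stands an electronic interaction energy of -19.9 kcal/mol between the two distorted partners at the transition state at B3LYP-D3(BJ)/def2-SVP in the gas phase.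

The frontier orbitals of the separate partners include the HOMO of partner A at -5.2 eV at B3LYP-D3(BJ)/def2-SVP and the LUMO of partner B at -0.5 eV at B3LYP-D3(BJ)/def2-SVP. On the other pairing, there are the HOMO of partner B at -7.0 eV at B3LYP-D3(BJ)/def2-SVP and the LUMO of partner A at -1.3 eV at B3LYP-D3(BJ)/def2-SVP. The gap from the HOMO of partner A to the LUMO of partner B at B3LYP-D3(BJ)/def2-SVP, 4.7 eV, is smaller than the gap from the HOMO of partner B to the LUMO of partner A at B3LYP-D3(BJ)/def2-SVP, 5.7 eV.

Over the whole step the calculation gives a reaction energy of -49.0 kcal/mol in electronic energy between the minima at the two ends of the path at ωB97M-V/def2-TZVP//B3LYP-D3(BJ)/def2-SVP in the gas phase. Last comes the climb itself. With the saddle point and the minima on both sides kept as optimised at B3LYP-D3(BJ)/def2-SVP, the barrier in electronic energy above the complex of the two partners in the gas phase comes to 7.0 kcal/mol at B3LYP-D3(BJ)/def2-SVP, 8.9 kcal/mol at B3LYP-D3(BJ)/def2-TZVP, 8.3 kcal/mol at M06-2X/6-311+G(d,p), 8.5 kcal/mol at ωB97X-D/def2-SVP and 9.2 kcal/mol at ωB97M-V/def2-TZVP. The blind forecast of 13.0 kcal/mol for the barrier in electronic energy above the complex of the two partners at ωB97M-V/def2-TZVP//B3LYP-D3(BJ)/def2-SVP in the gas phase turned out 3.8 kcal/mol too high.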